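`COC(=O)C[N+:7](=[CH2:4])[O-:1].CN(C)[CH:2]=[CH2:5]`

The forecaster thought first of the dimethylamino group on C2 when it saw `COC(=O)C[N+:7](=[CH2:4])[O-:1].CN(C)[CH:2]=[CH2:5]>>COC(=O)C[N:7]1[CH2:4][C@H:2](N(C)C)[CH2:5][O:1]1`. That group should push electron density onto the terminal carbon C5, and the forecaster pictured the alkene as electron-rich.

The step drawn here, read from left to right, is a 1,3-dipolar cycloaddition of a nitrone to an alkene. Partner A is `[CH2:4]=[N+:7]([O-:1])CC(=O)OC`, which bears O1, C4 and N7, and partner B is `[CH2:5]=[CH:2]N(C)C`, which bears C2 and C5.

In partner A, C4 is double-bonded to N7, N7 carries O1, and the ester arm hangs on N7 through a methylene. In partner B, C2 bears the dimethylamino group and is double-bonded to C5. The drawing joins C4 to C2 and O1 to C5, so a five-membered ring closes that holds O1, N7, C4, C2 and C5. In that ring C4-N7 and C2-C5 each drop to a single bond.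

The forecaster reasoned that the filled orbital of the alkene should feed the empty orbital of the nitrone. Strong donation of that kind should lower the barrier. The forecaster judged that joining C4 to C2 should raise it again, because orbital size alone would favour C4 bonding to C5. The forecaster inferred its figure for the climb from the complex by weighing those two effects.

The same polarisation should decide the lengths of the new bonds. The forecaster reasoned that O1-C5 should be the more advanced bond because C5 was the more nucleophilic carbon. C4-C2 was expected to stay clearly longer because C2 should be the less nucleophilic partner in that pair. The forecaster pictured an early transition state because the forming bonds would still be far from their final lengths. The energy released on closing the ring should pull the saddle point toward the reactants.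

Now the calculation. Unless something else is named, an energy here is an electronic energy at ωB97M-V/def2-TZVP on geometries from B3LYP-D3(BJ)/def2-SVP in the gas phase and a barrier is counted from the complex of the two partners.

Bending the two molecules into their saddle-point shapes has a price, and the electronic distortion energy of partner A at B3LYP-D3(BJ)/def2-SVP in the gas phase, 15.9 kcal/mol, and that of partner B, 16.7 kcal/mol, are about the same. Against that price stands an electronic interaction energy of -19.8 kcal/mol between the two distorted partners at the transition state at B3LYP-D3(BJ)/def2-SVP in the gas phase. Counted from the separated molecules, the climb appears as a barrier that comes to 12.9 kcal/mol in electronic energy above the separated molecules at B3LYP-D3(BJ)/def2-SVP in the gas phase. The next question is the height over the complex, where the calculation arrives at a barrier that comes to 26.5 kcal/mol in electronic energy above the complex of the two partners at ωB97M-V/def2-TZVP//B3LYP-D3(BJ)/def2-SVP in the gas phase. The blind forecast of 13.0 kcal/mol for the barrier in electronic energy above the complex of the two partners at ωB97M-V/def2-TZVP//B3LYP-D3(BJ)/def2-SVP in the gas phase lies 13.5 kcal/mol under the calculated value.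

Past the saddle point the ring is finished, with a reaction energy of -22.0 kcal/mol in electronic energy between the minima at the two ends of the path at ωB97M-V/def2-TZVP//B3LYP-D3(BJ)/def2-SVP in the gas phase. Between those two ends, the path has a single stage.

Now the geometry of the new bonds. The optimised structure has C4-C2 measuring 2.17 Å at the transition state. The forecast of 2.40 Å for C4-C2 is 0.23 Å longer than the calculated value. On the oxygen side of the ring the structure shows O1-C5 measuring 2.12 Å. The forecast of 2.05 Å for O1-C5 is 0.07 Å shorter than the calculated value and counts as a hit. The finished ring has C4-C2 measuring 1.54 Å at the product end of the path and O1-C5 measuring 1.44 Å.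

The bond orders are of Wiberg's kind, in the IAO basis and the charges are IAO charges, at B3LYP-D3(BJ)/def2-SVP. How far have the two new bonds come? In the computed structure, C4-C2 stands at 41% of its change in bond order at the transition state, and O1-C5 stands at 37% of its change in bond order. The two forming bonds have made 39% of their change in bond order on average, with a synchronicity of 0.95 at the transition state. Elsewhere among the reacting atoms the saddle point shows C4-N7 with a bond order of 1.35 at the transition state, C2-C5 with a bond order of 1.51 and N7-O1 with a bond order of 1.21. On the look of the transition state, the blind forecast that the transition state would be early holds: this is an early transition state.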